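`C[CH:4]([CH3:2])[CH:8](N)[O:3]O`

The reacting atoms of this rearrangement close a ring of four: C4, C2, C8 and O3. In the reactant `C[CH:4]([CH3:2])[CH:8](N)[O:3]O` the carbon C4 carries the methyl group C2, and its neighbour C8 carries an amino group and the hydroperoxy group, attached through O3. In the product `C[CH:4]([O:3]O)[CH:8](N)[CH3:2]` the two substituents have exchanged places. The bond between C4 and C8 is drawn the same on both sides and stays out of the list of changes. Four bonds make up that list. C8-O3 breaks and C4-C2 breaks; C8-C2 forms and C4-O3 forms. The whole case, written as `C[CH:4]([CH3:2])[CH:8](N)[O:3]O>>C[CH:4]([O:3]O)[CH:8](N)[CH3:2]`, is thus a double shift across two adjacent carbons, with a methyl group travelling one way and an oxygen substituent the other.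

The drawn structures leave several matters open. Do the four bonds change in one stage? Which of the two breaking bonds goes first? Do the two new bonds keep pace with each other? Where on the path does the transition state lie, and how high is it?

Two conventions are needed for following the path. On language, by bond order is meant the Wiberg bond order in the IAO basis. On energies, what follows is electronic energy at B3LYP-D3(BJ)/def2-SVP in the gas phase wherever nothing else is named, with each barrier counted from the minimum at the reactant end of the path.

The place to look near the reactant end is the pair of bonds that must be given up, C8-O3 and C4-C2, set against the two contacts across the ring. In the calculation, at 23% of the stretch of the path in which the bonds change the electronic energy at B3LYP-D3(BJ)/def2-SVP in the gas phase is 36.1 kcal/mol above the minimum at the reactant end of the path, with C8-C2 at 2.35 Å (bond order 0.02), C4-O3 at 2.50 Å (0.01), C4-C2 at 1.58 Å (0.97), C8-O3 at 2.10 Å (0.51).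

The sequence of the two breaking bonds is a question the computed path settles directly: along the path C4-C2 lags behind C8-O3. The midpoint of each is also located, for C8-O3 reaches half of its change at 29% of the stretch of the path in which the bonds change, whereas C4-C2 reaches half of its change at 57% of that stretch. For the number of stages the finding is that the path runs in one stage.

Next comes the saddle point itself. As to its place, the transition state comes at 61% of the stretch of the path in which the bonds change, and judged by how far the bond changes have come, the transition state is central. The climb to it comes out as a barrier of 86.4 kcal/mol in electronic energy above the minimum at the reactant end of the path at B3LYP-D3(BJ)/def2-SVP in the gas phase. A single-point evaluation on the same geometries yields a barrier of 90.0 kcal/mol in electronic energy above the minimum at the reactant end of the path at ωB97M-V/def2-TZVP//B3LYP-D3(BJ)/def2-SVP in the gas phase. What is shown is the height of this one four-membered route; competing routes of the same molecule were not examined, and nothing is claimed about them.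

Beyond the saddle point the attention moves to the product side of the ring, to the methyl carbon C2 arriving at C8 and the oxygen O3 arriving at C4. At the far end of the stretch, at 99% of the stretch of the path in which the bonds change the electronic energy at B3LYP-D3(BJ)/def2-SVP in the gas phase is 33.5 kcal/mol above the minimum at the reactant end of the path, with C8-C2 at 1.73 Å (bond order 0.92), C4-O3 at 1.62 Å (0.84), C4-C2 at 2.43 Å (0.02), C8-O3 at 2.50 Å (0.02).

There remains the question of pace between the two new bonds, and on this point along the path C8-C2 and C4-O3 change together.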